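Which groups sit on the reacting atoms of `Fc1ccccc1[C:8]#[N+:7][O-:6].CC/[CH:9]=[CH:4]/C=O>>CC[C@@H:9]1[O:6][N:7]=[C:8](c2ccccc2F)[C@H:4]1C=O`? In the first reactant, C8 carries a fluorophenyl ring, with the fluorine on the ring carbon next to the one bonded to C8. C8 is triple-bonded to N7 and N7 is bonded to O6, so a chain of three atoms runs from carbon through nitrogen to oxygen, with a formal plus charge on N7 and a formal minus charge on O6. In the other reactant, C4 and C9 are joined by a double bond. C4 carries the formyl group, C9 carries the ethyl group, and the two groups are drawn trans across that bond.

Which atoms end up bonded? The product settles this: O6 is bonded to C9, and C8 is bonded to C4. The formyl group therefore stays on C4, next to the carbon that holds the fluorophenyl ring, and the ethyl group stays on C9, next to O6.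

What does the new ring contain? It holds five atoms, O6, N7, C8, C4 and C9, in that order around the ring, and its one double bond lies between C8 and N7. The formal charges on N7 and O6 are gone. C4 and C9, each with one hydrogen, are drawn as stereocentres in the product. O6-N7 is drawn as a single bond on both sides.

What has to happen in this step? Two bonds form, C8-C4 and O6-C9. C4-C9 drops to a single bond, and the triple bond C8-N7 drops to a double bond. At the saddle point the reacting atoms form a ring of five atoms, and the C=O of the formyl group is s-trans to the reacting C4-C9 double bond.

How high is the barrier on the way to that saddle point?

Energies are electronic, at B3LYP-D3(BJ)/def2-SVP; the barrier is counted from the complex of the two partners; each number in a solvent rests on single points at the gas-phase geometries and is set against the gas phase; 0.5 kcal/mol or less counts as about the same. The calculation finds a barrier of 15.6 kcal/mol in the gas phase for this step.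

In the conductor-like model acetonitrile raises the barrier by 0.1 kcal/mol and toluene raises it by 0.1 kcal/mol: both count as about the same as in the gas phase. In SMD acetonitrile leaves the barrier unchanged to the tenth of a kcal/mol and toluene raises it by 0.4 kcal/mol: both count as about the same as in the gas phase. For each solvent the two continuum models, the conductor-like one and SMD, give barriers within 0.5 kcal/mol of each other.

Charges are IAO charges. The labelled atoms are C8, N7 and O6 of the first reactant and C4 and C9 of the other, and at them C8-C4 and O6-C9 form, C8-N7 drops to a double bond and C4-C9 drops to a single bond. Signs aside, the labelled atoms bear about as much charge at the transition state as at the reactant end of the path. In every 100 steps computed alike whose labelled atoms bear about as much charge, signs aside, at the transition state, acetonitrile in the conductor-like model lowers the barrier in 51, raises it in 16 and leaves it about the same in 33: this step belongs to the 33 with about the same barrier; in SMD acetonitrile leaves this step's barrier about the same.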